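In `C[CH:8]=[CH2:3].C=C[CH2:4][NH2:1]>>[H]/[N:1]=[CH:4]/C=C.C[CH2:8][CH3:3]`, the bonds to be made are C8-H4 and C3-H1, and the bonds to be broken are H4-C4 and H1-N1. In this step, as in every member of its class, two carbon-hydrogen bonds form, a carbon-hydrogen bond breaks, a hydrogen-nitrogen bond breaks, a carbon-nitrogen single bond becomes a double bond and a carbon-carbon double bond becomes a single bond; the members are steps that start from two molecules, all from a public data set and recomputed here. In the steps of one class the same bonds change and the same ones share an atom; the members have at most 10 non-hydrogen atoms.

What are the two molecules? One is propene. Its double bond joins C8, which carries a methyl group and one hydrogen, to C3, a terminal methylene carbon. The other is allylamine.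

Which atoms hold the hydrogens that are to be handed over? In allylamine, C4 is a methylene carbon bearing H4, a second hydrogen, a vinyl group and the amino nitrogen N1. N1 bears H1 and a second hydrogen. H4 ends on C8, and H1 ends on C3.

What happens to the bonds between the heavier atoms? C8-C3 drops to a single bond, and C4-N1 rises to a double bond.

What is new in the products? The alkene has become propane, with C3 now a methyl carbon and C8 its central methylene. The amine has become an imine, in which C4 bears one hydrogen and the vinyl group, and N1 bears one hydrogen.

Which atoms take part at the saddle point? There the reacting atoms form a ring of six atoms: C8, H4, C4, N1, H1 and C3.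

Barriers from the separated molecules, in electronic energy, in the gas phase, on geometries optimised at B3LYP-D3(BJ)/def2-SVP. At B3LYP/def2-SVP this step's barrier is 36.9 kcal/mol, at B3LYP-D3(BJ)/def2-SVP 32.0 kcal/mol: a move by -4.9 kcal/mol. That move has a median of -5.6 kcal/mol in its class (62 steps computed alike) and runs from -6.9 kcal/mol to -4.6 kcal/mol in eight of ten: this step lies inside that span. The barrier at B3LYP-D3(BJ)/def2-SVP of a next step computed alike is estimated by its barrier at B3LYP/def2-SVP with the class's median added, give or take 1.3 kcal/mol: of the steps counted, eight of ten or more bear that out. With nothing added this step's barrier at B3LYP/def2-SVP lies 4.9 kcal/mol from the one at B3LYP-D3(BJ)/def2-SVP; the class's median brings it to 31.3 kcal/mol, which is 0.7 kcal/mol off: within the allowance. This step is itself among the 62 steps counted.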